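How high is the barrier for `CC(C)O[C:7](=[CH2:6])[CH2:1][O:5][C:4]#[N:9]>>CC(C)O[C:7]([CH2:6][N:9]=[C:4]=[O:5])=[CH2:1]`, and what does its transition state look like?

The first thing the forecaster thought on seeing these two structures was that an isocyanate should be much more stable than the starting cyanate. Let us hold that thought for a moment and read the drawing with care.

The step drawn here, read from left to right, is a [3,3]-sigmatropic rearrangement of an allylic cyanate or thiocyanate to an isocyanate or isothiocyanate.

In the reactant, C7 carries the isopropoxy group, a double bond to the methylene carbon C6 and a single bond to the methylene carbon C1. C1 is bonded to O5, and O5 is bonded to C4, which has a triple bond to N9. In the product, N9 stands on C6 and O5 has left C1, so the O5-C1 bond breaks and the N9-C6 bond forms. The drawing also moves the double bond: C7-C6 drops to a single bond and C1-C7 rises to a double bond. At the other end, C4-O5 rises to a double bond, and N9-C4 goes from a triple to a double bond. The reacting atoms C1, O5, C4, N9, C6 and C7 make up a ring of six atoms at the transition state.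

Now return to that first thought. From the large driving force, the forecaster reasoned that the step should have an early transition state. Such a transition state would have the breaking carbon-oxygen bond only moderately stretched and the forming carbon-nitrogen bond still quite long. The forecaster argued that the cyclic array would be constrained and would keep the two partial bonds near one length. It expected the carbon-nitrogen bond to be a little longer than the carbon-oxygen bond. On the barrier, the forecaster reasoned that the isopropoxy group would make the alkene an electron-rich enol ether. That group should push electron density toward C6 and should help C6 attack N9. The forecaster concluded that the barrier should therefore be somewhat lower than for an unsubstituted allyl cyanate.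

With those expectations on the table, we can turn to the calculation and take the energy question first. What follows is electronic energy at ωB97M-V/def2-TZVP on geometries from B3LYP-D3(BJ)/def2-SVP in the gas phase, with each barrier counted from the minimum at the reactant end of the path, wherever nothing else is named. The path runs in one stage. The calculation gives a barrier of 23.6 kcal/mol above the minimum at the reactant end of the path, in electronic energy at ωB97M-V/def2-TZVP//B3LYP-D3(BJ)/def2-SVP in the gas phase. The blind forecast of 21.0 kcal/mol for the barrier in electronic energy above the minimum at the reactant end of the path at ωB97M-V/def2-TZVP//B3LYP-D3(BJ)/def2-SVP in the gas phase lies 2.6 kcal/mol under the calculated value. For the whole step, the computed figure is a -23.1 kcal/mol reaction energy between the minima at the two ends of the path, in electronic energy at ωB97M-V/def2-TZVP//B3LYP-D3(BJ)/def2-SVP in the gas phase.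

Next come the two bonds drawn as changing, beginning with the one that exists in the reactant. The starting structure has O5-C1 measuring 1.46 Å at the reactant end of the path. The optimised saddle point has O5-C1 measuring 2.08 Å at the transition state. The forecast of 2.00 Å for O5-C1 is 0.08 Å shorter than the calculated value and counts as a hit. For the new bond, the product gives the reference, with N9-C6 measuring 1.44 Å at the product end of the path. Back at the saddle point, the same pair of atoms stands with N9-C6 measuring 2.41 Å at the transition state. The forecast of 2.20 Å for N9-C6 is 0.21 Å shorter than the calculated value. The two partial bonds thus differ more in length than the forecaster expected.

Lengths are one way of looking at these bonds, and bond orders are another. Bond orders are Wiberg bond orders in the IAO basis and charges are IAO charges, at B3LYP-D3(BJ)/def2-SVP. The saddle point carries an O5-C1 bond order of 0.32 at the transition state and an N9-C6 bond order of 0.19. Around C4, the same structure has a C4-O5 bond order of 1.55 and an N9-C4 bond order of 2.35. Along the carbon chain it has a C1-C7 bond order of 1.35 and a C7-C6 bond order of 1.47. Charges can be read atom by atom, from the reactant to the saddle point. For the departing oxygen, the pair is a charge of -0.28 e on O5 at the reactant end of the path and a charge of -0.38 e on O5 at the transition state. The nitrogen at the other end of the ring pairs a charge of -0.32 e on N9 at the reactant end of the path with a charge of -0.41 e on N9 at the transition state.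

Your second question, the look of the transition state, comes down to how far each bond has travelled. O5-C1 has made 63% of its change in bond order, and N9-C6 has made 20% of its change in bond order. The two forming and breaking bonds have made 41% of their change in bond order on average. At the transition state, O5-C1 is further along than N9-C6, and along the path O5-C1 changes before N9-C6. The blind forecast that the transition state would be early does not hold: this is a central transition state.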